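`[Au+:3]<-1(<-[P:1](C)(C)C)<-[C:4](C)#[C:2]1c1cc(/C=C/C(/C=C/c2ccc(cc2)N(C)C)=O)ccc1[NH2:5]`

Next to the metal Au3 sit P1 and the alkyne carbons C2 and C4. `[Au+:3]<-1(<-[P:1](C)(C)C)<-[C:4](C)#[C:2]1c1cc(/C=C/C(/C=C/c2ccc(cc2)N(C)C)=O)ccc1[NH2:5]>>[Au:3](<-[P:1](C)(C)C)[C:2]1=[C:4]([NH2+:5]c2ccc(/C=C/C(/C=C/c3ccc(N(C)C)cc3)=O)cc21)C`. The ligands on Au3 at the start include trimethylphosphine. An arrow marks a ligand atom that lends electrons to the metal, and neighbouring carbons with arrows are held side-on as one unit. The origin of both energies and geometries is a neural network potential named OrbMol v2. C2 carries a benzene ring, the ring carbon beside that attachment carries the amino nitrogen N5, and C4 carries a methyl group. The same ring holds, para to N5, a dienone chain ending in another benzene ring with a dimethylamino group. The step is the closure of a five-membered ring by a neighbouring heteroatom on a gold-bound alkyne. In the drawing C4-N5 forms, and Au3-C4 breaks. The whole is a singly charged cation, treated without a counterion.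

The forecaster was given the structures, the type of step, the method and a remark on the start, and no number. The forecaster reasoned that the cationic gold, held by its strongly donating phosphine, pulled electron density out of the alkyne and left C4 open to attack, while the phosphine's liking for a linear two-coordinate metal let Au3 slip onto C2 as N5 came in. The ring closure struck the forecaster as somewhat strained, with the rigid arene and the still almost linear alkyne forcing a substantial bend on the way to the far alkyne carbon. N5 looked only moderately nucleophilic, its lone pair being delocalised into the ring, and the remote chain was judged to do little sterically, its ketone pulling only slightly on that ring. The methyl on C4 was taken as a slight hindrance and a slight donor. In the gas phase the charge had to gather on an ammonium-like nitrogen with nothing around to stabilise it, and the forecaster saw that as a limit on the driving force. The forecaster judged that the new carbon-nitrogen and gold-carbon sigma bonds and the aromatic ring (this last a mistake, as the new ring has no lone pair on N5 and is not aromatic) still made the step moderately downhill, and it expected a modest barrier and an early-to-middle saddle point with Au3-C4 well stretched.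

Now to what the calculation found. C4-N5 is 2.34 Å at the top of the barrier and 1.52 Å in the final form. For C4-N5 at the saddle point the guess was 2.03 Å, 0.31 Å too short. At the top of the barrier Au3-C4 comes to 2.73 Å; it is 2.30 Å in the starting form and 3.06 Å in the final form. On Au3-C4 at the saddle point the forecaster said 2.62 Å, which is 0.11 Å too short. On to the metal's other contacts. At the top of the barrier Au3-C2 measures 2.11 Å; it is 2.30 Å in the starting form and 2.07 Å in the final form. The angle Au3-C2-C4 moves from 75° in the starting form to 105° at the top of the barrier and to 127° in the final form. C2-C4 runs from 1.23 Å through 1.26 Å at the top of the barrier to 1.33 Å. At the top of the barrier Au3-P1 reads 2.30 Å; it is 2.29 Å in the starting form and 2.31 Å in the final form. At the top of the barrier the angle P1-Au3-C2 is 176°, in the final form 179°.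

Energies next. OrbMol v2 was fitted to ωB97M-V/def2-TZVPD, and a small network trained at this level on like steps corrected the electronic energies. The electronic energies hold no zero-point energy. The measure is gas-phase electronic energy, from the starting form. This step has a 13.3 kcal/mol barrier. One starting conformer underlies the barrier. The guess for the barrier, 13.0 kcal/mol, ended up 0.3 kcal/mol too low. The end lies 8.6 kcal/mol below the start, and that leaves a barrier that comes to 21.9 kcal/mol for the way back. The guess for the end minus the start, -9.0 kcal/mol, ended up 0.4 kcal/mol too low.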